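Notes to self on the fork in this cycloaddition. Start with what the drawing gives. One partner is `C/[N+:2]([O-:9])=[CH:6]/c1ccc(Cl)cc1`: C6 carries a hydrogen and a chlorophenyl group and is double-bonded to N2. N2 carries a methyl group and the formal plus charge, and the oxygen on it, O9, carries the formal minus charge. The other partner is `COC[C:7]#[CH:4]`: C4 is the terminal alkyne carbon with its hydrogen, and C7 is the substituted alkyne carbon, carrying the methoxymethyl group. The two ends that will react, C6 and O9, are different atoms, and the two alkyne carbons are different as well.

There are two ways of pairing them. Each way forms two bonds and closes a five-membered ring holding C6, N2, O9, C4 and C7. On the substituted carbon at oxygen path, C6-C4 and O9-C7 form: `C/[N+:2]([O-:9])=[CH:6]/c1ccc(Cl)cc1.COC[C:7]#[CH:4]>>COC[C:7]1=[CH:4][C@@H:6](c2ccc(Cl)cc2)[N:2](C)[O:9]1`. That puts the methoxymethyl group on the ring carbon bonded to O9, as in `COC[C:7]1=[CH:4][C@@H:6](c2ccc(Cl)cc2)[N:2](C)[O:9]1`. On the substituted carbon at carbon path, C6-C7 and O9-C4 form: `C/[N+:2]([O-:9])=[CH:6]/c1ccc(Cl)cc1.COC[C:7]#[CH:4]>>COC[C:7]1=[CH:4][O:9][N:2](C)[C@@H:6]1c1ccc(Cl)cc1`. There the methoxymethyl group stands on the ring carbon bonded to C6, right beside the carbon with the chlorophenyl group, as in `COC[C:7]1=[CH:4][O:9][N:2](C)[C@@H:6]1c1ccc(Cl)cc1`. On either path C6-N2 drops to a single bond and C4-C7 drops from a triple to a double bond.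

What would one pick from the drawing alone? The forecaster reasoned that the terminal carbon C4 would carry the larger coefficient in the empty orbital of the alkyne. The forecaster judged that C4 would be the natural partner for the aryl-bearing C6, leaving C7 to bond to the small oxygen O9. The forecaster thought that the rival pairing would put the two substituents on adjacent ring atoms at the transition state and exact a penalty. The forecaster expected that the path forming C6-C4 and O9-C7 would have the lower barrier.

For the energies, unless something else is named, barriers are counted from the separated molecules and given in electronic energy, in the gas phase, at ωB97M-V/def2-TZVP//B3LYP-D3(BJ)/def2-SVP. The blind forecast that the substituted carbon at oxygen path would have the lower barrier does not hold: the barrier in electronic energy above the separated molecules at ωB97M-V/def2-TZVP//B3LYP-D3(BJ)/def2-SVP in the gas phase on the substituted carbon at carbon path, 12.5 kcal/mol, and that on the substituted carbon at oxygen path, 13.3 kcal/mol, are about the same.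

Next, the ring of five atoms at each transition state. For the bonds and atoms there, the bond orders are of Wiberg's kind, in the IAO basis and the charges are IAO charges, at B3LYP-D3(BJ)/def2-SVP. Take the new bonds one path at a time. C6-C4 has covered 36% of the way to its product bond order at the transition state of the substituted carbon at oxygen path, and O9-C7 has covered 30% of the way to its product bond order. Now the rival pair: C6-C7 has covered 32% of the way to its product bond order at the transition state of the substituted carbon at carbon path, and O9-C4 has covered 33% of the way to its product bond order. Setting those two bonds directly against each other, at the transition state of the substituted carbon at carbon path, O9-C4 and C6-C7 are about equally far along. The transition state is early in both paths.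

Where does the fork stand on the barriers? The barrier in electronic energy above the separated molecules at ωB97M-V/def2-TZVP//B3LYP-D3(BJ)/def2-SVP in the gas phase of the substituted carbon at oxygen path and that of the substituted carbon at carbon path lie 0.8 kcal/mol apart, which counts as about the same. The substituted carbon at carbon path and the substituted carbon at oxygen path lie too close to name a winner.

What about the charges on the reacting atoms? Beginning with the carbon that bears the chlorophenyl group, the charge on C6 at the transition state of the substituted carbon at carbon path, -0.03 e, and that at the transition state of the substituted carbon at oxygen path, -0.03 e, are about the same. Then the oxygen and the two alkyne carbons, path by path. One path has a charge of -0.42 e on O9 at the transition state of the substituted carbon at carbon path, a charge of -0.12 e on C7 and a charge of -0.14 e on C4. The other has a charge of -0.44 e on O9 at the transition state of the substituted carbon at oxygen path, a charge of -0.27 e on C4 and a charge of 0.01 e on C7.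

Now the two ring products: the reaction energy in electronic energy between the separate, relaxed molecules of the two sides at ωB97M-V/def2-TZVP//B3LYP-D3(BJ)/def2-SVP in the gas phase on the substituted carbon at carbon path, -48.6 kcal/mol, and that on the substituted carbon at oxygen path, -48.6 kcal/mol, are about the same. Last, to keep next to those barriers, the barrier in electronic energy above the separated molecules at B3LYP-D3(BJ)/def2-SVP in the gas phase on the substituted carbon at oxygen path, 9.3 kcal/mol, is higher than that on the substituted carbon at carbon path, 7.7 kcal/mol.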